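`C[C@:2]1([CH:3]=O)[CH:5]=[CH:7][CH:6]=[C:4]1c1ccncc1>>C[C:2]1=[C:4](c2ccncc2)[CH:6]=[CH:7][C@@H:5]1[CH:3]=O`

`C[C@@:2]1([CH:3]=O)[CH:5]=[CH:7][CH:6]=[C:4]1Cl>>C[C:2]1=[C:4](Cl)[CH:6]=[CH:7][C@H:5]1[CH:3]=O`

Taken from left to right as drawn, the one reaction is a [1,5]-sigmatropic shift of an acyl group around a cyclopentadiene ring and so is the other.

Both reactions have the same five ring carbons, a methyl group on C2 and the formyl group with its carbon C3. On the left-hand side of the 4-pyridyl member and of the chloro member stands a cyclopentadiene whose saturated ring carbon, C2, holds the methyl group and C3; the ring double bonds are C5-C7 and C6-C4. On the right-hand side stands an isomer in which the saturated ring carbon is C5, carrying C3 and a hydrogen. The new bond is C3-C5, and C3-C2 is lost. C2-C4 rises to a double bond, and so does C7-C6. C5-C7 drops to a single bond, and C6-C4 drops to a single bond. The one group that is changed stands on C4 on both sides: a pyridine ring joined through the carbon opposite its nitrogen in the 4-pyridyl member, a chlorine atom in the chloro member. C4 is an end of C2-C4 and of C6-C4, so the group stands on an atom whose bonds change. C4 is also next to C2, the atom that holds C3 on the left-hand side. C4 has no bond to C5, the atom that holds C3 on the right-hand side: C2 stands between them.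

In the solvent model no structure is relaxed again: reactants and products stand as optimised in the gas phase; one definition serves both members: right-hand side less left-hand side, taken between the reactant and the product, each at its lowest located minimum; the reaction energies compared are electronic ones, from the single level B3LYP-D3(BJ)/def2-SVP; lower means more negative or less positive, and a lower member is named only where the two differ by more than 1.0 kcal/mol.

The 4-pyridyl member's reaction energy in the gas phase amounts to 1.2 kcal/mol, the chloro member's to -1.4 kcal/mol; the chloro member's reaction energy is the lower of the two, by 2.6 kcal/mol.

In a conductor-like polarizable continuum model of toluene the 4-pyridyl member shows a reaction energy of 1.0 kcal/mol, the chloro member one of -1.6 kcal/mol: a difference of 2.6 kcal/mol, and the chloro member lies lower.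

Subtracting the 4-pyridyl member's reaction energy from the chloro member's gives the energy of a formal exchange: the chloro member's reaction forwards, the 4-pyridyl member's backwards.

The step from the gas phase to the conductor-like model of toluene changes the reaction energy of the 4-pyridyl member by -0.2 kcal/mol and that of the chloro member by -0.2 kcal/mol: the difference stays at -2.6 kcal/mol, the same to the tenth.

For 126 pairs from 121 reactions of the class, a reaction energy shifts by 0.2 kcal/mol in the median, a difference by 0.1 kcal/mol (sizes only); eight in ten differences change by 0.3 kcal/mol at most; a lower member can be named in the gas phase in 60 pairs: in the conductor-like model of toluene the same member is lower in 56, the other in none, and the call is too close in 4; this pair was itself counted.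

In the case of one more pair from this class, take the difference in the conductor-like model of toluene to be its value in the gas phase: within 0.3 kcal/mol of that value eight times out of ten; of the 60 ranked pairs the ranking survives in 56; the 0.1 kcal/mol of a difference compares with 0.2 kcal/mol for a reaction energy on its own: at least double; the accuracy of the continuum model is not what these counts test.

In this pair the difference is the same to the tenth at both settings, within the rule's 0.3 kcal/mol; in the gas phase as in the conductor-like model of toluene, the lower reaction energy belongs to the chloro member.

How often such an estimate holds was counted on some computed cases of the class; for further cases it may hold less often.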